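`[H]/N=[C:4](\[C:8](N)=[C:3](C)C)[NH:1]C`

The bonds to be made and broken at N1, C3, C4 and C8 are read from the labelled reaction `[H]/N=[C:4](\[C:8](N)=[C:3](C)C)[NH:1]C>>[H]/N=[C:4]1\[C-:8](N)[C:3](C)(C)[N@@H+:1]1C`. What changes in this step is this: a carbon-nitrogen bond forms and a carbon-carbon double bond becomes a single bond; the class of this step holds steps that start from one molecule, taken from a public data set and computed anew, that share one pattern of such changes with it. Of a structure only the changing bonds, and which of them have an atom in common, decide on membership; 10 non-hydrogen atoms is the largest member's size. The reactant is a single open-chain, uncharged molecule. Its amidine carbon C4 has a double bond to an imine nitrogen bearing one hydrogen, a single bond to N1 and a single bond to the alkene carbon C8. N1 is an amine nitrogen with one hydrogen and one methyl group. C8 bears an amino group and is doubly bonded to C3, which bears two methyl groups. The new bond is N1-C3, made between the amine nitrogen and the dimethyl-substituted alkene carbon. As drawn, no bond breaks outright, and C8-C3 drops to a single bond. The product contains a ring of four atoms, N1, C3, C8 and C4, with the imine outside the ring on C4. N1 now bears a positive formal charge in addition to its hydrogen and methyl group. C8 bears a negative formal charge and its amino group, and C3 is a quaternary carbon bonded to two methyl groups, N1 and C8. Geometries from B3LYP-D3(BJ)/def2-SVP; on them electronic energies in the gas phase, barriers from the minimum at the reactant end of the path. This step's barrier is 62.1 kcal/mol at M06-2X/def2-TZVP and 60.9 kcal/mol at ωB97M-V/def2-TZVP: it moves by -1.2 kcal/mol. In its class, 96 steps computed alike, the same change comes to -1.2 kcal/mol in the median and to between -2.0 kcal/mol and 0.0 kcal/mol in eight of ten: this step lies inside that span. Take the barrier at M06-2X/def2-TZVP of a next step computed alike and add the median of its class; the barrier at ωB97M-V/def2-TZVP should lie within 1.2 kcal/mol of that: the sum lay that near in eight of ten or more of the steps counted. Taken as it is, this step's barrier at M06-2X/def2-TZVP misses the one at ωB97M-V/def2-TZVP by 1.2 kcal/mol; adding the median gives 60.9 kcal/mol and leaves 0.0 kcal/mol: within the allowance. The 96 steps counted include this step.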